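The reacting atoms in `C[N+:2](=[CH2:3])[CH-:1]/[C:4](C)=[C:9](/C1OCCO1)[CH3:8]>>C[N:2]([CH3:3])/[CH:1]=[C:4](/C)[C:9](C1OCCO1)=[CH2:8]` are C8, the carbon of a methyl group on C9, and C3, a methylene end on N2. The step drawn here, read from left to right, is a [1,6] shift of hydrogen from a methyl group, cis to the dipole on the far carbon of the vinyl group, to the methylene end of a vinyl azomethine ylide, giving an N-methyl-1-aminodiene.

What is the reactant? It carries a formal plus charge on N2 and a formal minus charge on C1, so the molecule as a whole is neutral. N2 bears a methyl group and joins C3 by a double bond and C1 by a single bond. C1 is attached to C4, and C4 bears a methyl group and is doubly bonded to C9. Besides C8, C9 bears a dioxolane ring through the carbon between the two ring oxygens. That ring has five members.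

What is the product? It is a diene with no formal charges. C3 is now a methyl carbon, so N2 is an amine nitrogen with two methyl groups, and it stands on C1. C8 is the methylene end of the diene.

Which bonds change? H8-C3 is the new bond and H8-C8 breaks, as H8 passes from C8 to C3. C8-C9 rises to a double bond, and so does C4-C1. C9-C4 drops to a single bond, and so does N2-C3.

All energies are electronic energies in the gas phase; by reaction energy is meant the difference between the reactant and the product, each at its lowest located minimum; one set of geometries, optimised at B3LYP-D3(BJ)/def2-SVP, serves both levels. From M06-2X/def2-TZVP to ωB97M-V/def2-TZVP this step's reaction energy goes from -23.3 kcal/mol to -24.8 kcal/mol; that is a shift of -1.5 kcal/mol. Within the class, over 127 counted steps, the median shift is -1.7 kcal/mol, with eight of ten between -2.6 kcal/mol and -1.0 kcal/mol; this step, one of those counted, lies inside that span. With a further step of this class in hand, take 1.7 kcal/mol off the value at M06-2X/def2-TZVP, and the result estimates that step's reaction energy at ωB97M-V/def2-TZVP, usually to within 0.9 kcal/mol, as far as that span reaches from the median; such a margin covers the move from one level to the other and says nothing of the error left at the second; 0.9 kcal/mol of margin on a median of 1.7 kcal/mol is more than half: what carries to a further step is the direction of the shift more than its size. For this step the rule yields -23.3 kcal/mol less 1.7 kcal/mol, that is -25.0 kcal/mol; at ωB97M-V/def2-TZVP the calculation gives -24.8 kcal/mol, 0.2 kcal/mol away, inside the margin; if the 1.7 kcal/mol is left out, the gap comes to 1.5 kcal/mol.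

How often such an estimate holds was counted on some computed cases of the class; for further cases it may hold less often.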